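`O=[C:1]1[CH2:8][C@H:6](c2ccoc2)[O:4]1`

A: The ring carbon C1 carries the carbonyl oxygen and is bonded to the ring oxygen O4, C6 carries one hydrogen and a furan ring through the furan's third position, and C8 is a methylene between C1 and C6, as drawn in `O=[C:1]1[CH2:8][C@H:6](c2ccoc2)[O:4]1>>O=[C:1]=[CH2:8].c1cc([CH:6]=[O:4])co1`.

B: What is the reactant, in plain terms?

A: A four-membered lactone, a beta-lactone, with a furan ring as its one substituent.

B: And the right-hand side?

A: Two molecules: ketene, `C=C=O`, and the furan aldehyde, `O=Cc1ccoc1`.

B: Which atoms end up in which product?

A: C1 and C8 leave as the ketene, with the carbonyl oxygen still on C1. C6 and O4 leave as the aldehyde group, with the furan ring still on C6.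

B: Then the ring has to open in two places.

A: Yes: C8-C6 breaks and O4-C1 breaks, and these two ring bonds share no atom.

B: What does each product need to be complete?

A: C1 already has its double bond to the carbonyl oxygen, and C8-C1 rises to a double bond, which gives the chain of two double bonds in ketene. C6-O4 rises to a double bond, which gives the aldehyde carbonyl.

B: Does any hydrogen move?

A: None does. C8 keeps both of its hydrogens and C6 keeps its one.

B: And the furan ring?

A: No bond of the furan ring changes in the drawn structures. C6 is the one stereocentre as drawn.

B: Are there formal charges anywhere?

A: None: one neutral molecule gives two neutral molecules.

B: How high is the saddle point between them?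

A: No structure was relaxed in a solvent: each number there rests on single points at the gas-phase geometries and is set against the gas phase; energies are electronic, at B3LYP-D3(BJ)/def2-SVP, the barrier counted from the minimum at the reactant end of the path; 0.5 kcal/mol or less counts as about the same.

A: For this ring opening the calculation gives a barrier of 45.7 kcal/mol in the gas phase.

B: In acetonitrile the conductor-like model lowers the barrier by 1.3 kcal/mol and SMD lowers it by 0.5 kcal/mol: the second counts as about the same as in the gas phase.

A: In toluene the conductor-like model lowers the barrier by 0.6 kcal/mol and SMD raises it by 0.1 kcal/mol: the second counts as about the same as in the gas phase.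

B: In the conductor-like model the barrier comes out 0.7 kcal/mol lower in acetonitrile than in toluene.

A: By charge is meant the IAO charge.

B: The labelled atoms as drawn are the carbonyl carbon C1, the ring oxygen O4, the furan-bearing carbon C6 and the methylene carbon C8: C8-C6 and O4-C1 break, while C8-C1 and C6-O4 each rise to a double bond.

A: Signs aside, the labelled atoms bear 0.12 e more charge at the transition state than at the reactant end of the path.

B: Take 100 steps computed alike whose labelled atoms bear over 0.10 e more charge, signs aside, at the transition state: acetonitrile in the conductor-like model lowers the barrier in 64 of them, leaves it about the same in 20 and raises it in 16; this step is among the 64 with the lower barrier; in SMD acetonitrile leaves this step's barrier about the same. On the same geometries the more reliable ωB97M-V/def2-TZVP gives this step a gas-phase barrier of 52.8 kcal/mol.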